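What the forecaster could see was the pair of drawn structures, the list of bonds that change, and the level and medium of the calculation; it saw no energy, no distance and no bond order. The reactant `C[N:7]1C[CH:4]1[N:6]=[C:2]=O` holds a three-membered ring made of N7, C4 and a methylene carbon. N7 carries a methyl group, and C4 carries the isocyanate group through N6. The product `C[N:7]1C[CH:4]=[N:6][C:2]1=O` is a five-membered ring. Set side by side, the two drawings show that N7-C2 forms and N7-C4 breaks. C4-N6 rises to a double bond, and C2-N6 drops to a single bond. The four reacting atoms N7, C2, N6 and C4 make up a ring of four at the saddle point.

The forecaster reasoned that the lone pair on N7 should be a reasonably good nucleophile. It reasoned that C2 should be a strongly electrophilic centre held close to N7 through N6. The forecaster expected the opening of the small ring and the change of the isocyanate into a ring carbonyl to favour the product strongly. The forecaster thought that the bicyclic arrangement at the saddle point and the loss of the cumulated double bonds would keep the barrier up, and it expected the driving force to hold the barrier down again. For the geometry it expected a partly formed bond from N7 to C2 and a stretched bond from N7 to C4 that would be a little longer than the new one. The forecaster judged that the transition state would be central.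

Now the saddle point itself. The calculation gives lengths of 1.61 Å for N7-C2 and 1.75 Å for N7-C4 at the transition state. For what follows, the bond orders are of Wiberg's kind, in the IAO basis and the charges are IAO charges, at B3LYP-D3(BJ)/def2-SVP on the data set's geometries. The two bonds at N7 come out with a bond order of 0.71 for N7-C2 at the transition state and a bond order of 0.57 for N7-C4. The two bonds at N6 show a bond order of 1.36 for C2-N6 and a bond order of 1.21 for C4-N6. On how far each bond at N7 has come: N7-C2 has made 61% of its change in bond order, and N7-C4 has made 42% of its change in bond order. As a single figure for the pair, on average the two forming and breaking bonds stand at 52% of their change in bond order. The calculation also gives a synchronicity of 0.82 at the transition state. The charges it assigns are 0.49 e on C2 at the transition state and -0.19 e on N7.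

The question of height comes next, and its convention has to be fixed: the level is B3LYP-D3/TZVP in the gas phase and the energies are given in electronic energy, unless something else is named; a barrier is counted from the reactant as the data set optimised it on its own. The energies are the RGD1 data set's own, at B3LYP-D3/TZVP; the set assigned the saddle point to this reaction with a trained classifier and reports no path followed from it at a DFT level; bond orders and charges are ours, at B3LYP-D3(BJ)/def2-SVP on the data set's geometries. For the forward direction the calculation gives a barrier of 40.5 kcal/mol in electronic energy at B3LYP-D3/TZVP in the gas phase (above the reactant as the data set optimised it on its own). Between the two sides it gives a reaction energy of -27.1 kcal/mol in electronic energy at B3LYP-D3/TZVP in the gas phase (between the molecules of the two sides, each as the data set optimised it on its own). For the way back it gives a reverse barrier of 67.7 kcal/mol in electronic energy at B3LYP-D3/TZVP in the gas phase (above the product as the data set optimised it on its own).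

The verdicts can be taken item by item. On the new bond: the blind forecast of 1.85 Å for N7-C2 at the transition state came out 0.24 Å too long. On the bond of the small ring: the forecast of 1.95 Å for N7-C4 came out 0.20 Å too long. On the placement of the saddle point: the blind forecast that the transition state would be central holds: the transition state is central. On the height: the blind forecast of 28.0 kcal/mol for the barrier in electronic energy at B3LYP-D3/TZVP in the gas phase (above the reactant as the data set optimised it on its own) came out 12.5 kcal/mol too low.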